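The forecaster's first thought on seeing `C[CH2:1]/[N:6]=[N:8]\[C:3](=O)O` would be about the two carbons that flank the nitrogen pair. The forecaster reasoned that the cis arrangement should put C1 and C3 on the same side, within reach of one another. It reasoned that the saddle point would be reached by drawing the two carbons toward each other and pushing the nitrogens outward. Let us write the whole thing up so we all see the same labels: `C[CH2:1]/[N:6]=[N:8]\[C:3](=O)O>>C[CH2:1][C:3](=O)O.[N:8]#[N:6]`. As drawn, C1-C3 forms, C1-N6 breaks and C3-N8 breaks, and the products are `CCC(=O)O` and `N#N`. The reacting atoms at the transition state form a ring of four atoms.

Next, the two carbon-nitrogen bonds. The forecaster argued that they should differ. It thought that the bond at the acid carbon would be the weaker one and would stretch the more easily, because the nitrogens and the carbonyl oxygen were both expected to pull electron density from C3. The forecaster assumed that the oxygen lone pairs would stabilise the emerging acyl fragment. For the ethyl carbon the forecaster pictured a plain primary centre with a methyl neighbour, and it expected the bond from C1 to nitrogen to be the less stretched of the two.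

On the energy, the forecaster judged that the new carbon-carbon bond and the departing dinitrogen should make the step strongly exothermic. It reasoned all the same that loosening two carbon-nitrogen bonds while the new bond is not well formed would demand much electronic reorganisation, and that the barrier should reflect this. The forecaster concluded that a very favourable product side and two stretched bonds would balance into a central transition state.

The RGD1 data set reports no path followed from this saddle point at a DFT level; it assigned the saddle point to this reaction with a trained classifier. The saddle point and the energies are the set's: electronic energies at B3LYP-D3/TZVP in the gas phase, each side as the set optimised it, each molecule on its own. Ours, at B3LYP-D3(BJ)/def2-SVP on the set's geometries, are the bond orders (Wiberg, IAO basis) and the IAO charges.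

We take the alkyl side of the ring to begin with, where the optimised saddle point has C1-N6 at 2.20 Å at the transition state. The forecast of 2.05 Å for C1-N6 came out 0.15 Å too short, which counts as a hit. On the acid side of the ring we find C3-N8 at 1.68 Å. For this second distance, the forecast of 2.25 Å for C3-N8 came out 0.57 Å too long. The two carbons themselves show C1-C3 at 2.16 Å.

Now the bond orders, and what share of its change each bond has made. For the breaking pair, C1-N6 stands at 66% of its change in bond order, and C3-N8 stands at 49% of its change in bond order. For the forming bond, C1-C3 stands at 36% of its change in bond order. Over the whole ring, on average the three forming and breaking bonds stand at 50% of their change in bond order. Regarding where the saddle point sits between the two sides, the blind forecast that the transition state would be central holds: the saddle point is central.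

That leaves the energies. For the step as a whole the calculation gives a reaction energy of -63.3 kcal/mol. Reading the reaction backwards, we have a reverse barrier above the separate products that comes to 133.7 kcal/mol. In the forward direction the computed saddle point means a 70.4 kcal/mol barrier above the reactant. Here the blind forecast of 33.0 kcal/mol for the barrier came out 37.4 kcal/mol too low.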